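`COC(=O)C[N+:4](=[CH2:5])[O-:3].C[C:6]#[CH:1]`

Five atoms carry all the change at the saddle point, and they form a ring there: O3, N4 and C5 of one molecule, C6 and C1 of the other. What do the drawn structures say before any number is asked for? The first reactant, `COC(=O)C[N+:4](=[CH2:5])[O-:3]`, has a formal positive charge on N4 and a formal negative charge on O3, with C5 as a terminal methylene group. The second, `C[C:6]#[CH:1]`, is an alkyne whose C6 bears a methyl group while C1 bears a hydrogen. In the product `COC(=O)C[N:4]1[CH2:5][C:6](C)=[CH:1][O:3]1` two bonds are new: C5-C6 forms and O3-C1 forms. C5-N4 drops to a single bond. The triple bond of the alkyne is drawn as a double bond in the product. Both formal charges are gone, and the ester arm on N4 is the same on both sides.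

That much is bookkeeping. What has to be known next is the height of the saddle point, and a sceptic asks at once: height by which yardstick, and counted from where? For everything below, the level is B3LYP-D3(BJ)/def2-SVP in the gas phase and the energies are given in electronic energy, unless something else is named; a barrier is counted from the separated molecules. The saddle point and the minima on both sides were optimised at that level alone; each of the other levels is a single point on those structures. How far does the number depend on the level that is named with it? And does the reaction energy depend on it as well?

The barriers come first. Across the six levels, the barrier in electronic energy above the separated molecules in the gas phase, always with the saddle point and the minima on both sides as optimised at B3LYP-D3(BJ)/def2-SVP, comes to 7.6 kcal/mol at B3LYP-D3(BJ)/def2-SVP, 14.7 kcal/mol at B3LYP/6-31G(d), 15.8 kcal/mol at B3LYP/def2-SVP, 6.5 kcal/mol at B3LYP-D3(BJ)/6-31G(d), 9.0 kcal/mol at M06-2X/6-31G(d) and 13.9 kcal/mol at ωB97X-D/6-311+G(d,p).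

Now the reaction energies, beginning with the level of the geometries, where the calculation yields a reaction energy in electronic energy between the separate, relaxed molecules of the two sides at B3LYP-D3(BJ)/def2-SVP in the gas phase that comes to -51.8 kcal/mol. Next stands a reaction energy in electronic energy between the separate, relaxed molecules of the two sides at B3LYP/6-31G(d)//B3LYP-D3(BJ)/def2-SVP in the gas phase that comes to -47.4 kcal/mol. With the other basis set there is a reaction energy in electronic energy between the separate, relaxed molecules of the two sides at B3LYP/def2-SVP//B3LYP-D3(BJ)/def2-SVP in the gas phase that comes to -44.4 kcal/mol. The fourth entry is a reaction energy in electronic energy between the separate, relaxed molecules of the two sides at B3LYP-D3(BJ)/6-31G(d)//B3LYP-D3(BJ)/def2-SVP in the gas phase that comes to -54.8 kcal/mol. Then comes a reaction energy in electronic energy between the separate, relaxed molecules of the two sides at M06-2X/6-31G(d)//B3LYP-D3(BJ)/def2-SVP in the gas phase that comes to -58.7 kcal/mol. The list closes with a reaction energy in electronic energy between the separate, relaxed molecules of the two sides at ωB97X-D/6-311+G(d,p)//B3LYP-D3(BJ)/def2-SVP in the gas phase that comes to -49.5 kcal/mol.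

What remains to be asked is the size of each step away from the level of the geometries, in the same order of levels. To begin, going from B3LYP-D3(BJ)/def2-SVP to B3LYP/6-31G(d)//B3LYP-D3(BJ)/def2-SVP, in electronic energy in the gas phase, raises the barrier, counted from the separated molecules, by 7.1 kcal/mol. Likewise, going from B3LYP-D3(BJ)/def2-SVP to B3LYP/def2-SVP//B3LYP-D3(BJ)/def2-SVP, in electronic energy in the gas phase, raises the barrier, counted from the separated molecules, by 8.2 kcal/mol. By contrast, going from B3LYP-D3(BJ)/def2-SVP to B3LYP-D3(BJ)/6-31G(d)//B3LYP-D3(BJ)/def2-SVP, in electronic energy in the gas phase, lowers the barrier, counted from the separated molecules, by 1.1 kcal/mol. Further on, going from B3LYP-D3(BJ)/def2-SVP to M06-2X/6-31G(d)//B3LYP-D3(BJ)/def2-SVP, in electronic energy in the gas phase, raises the barrier, counted from the separated molecules, by 1.4 kcal/mol. Finally, going from B3LYP-D3(BJ)/def2-SVP to ωB97X-D/6-311+G(d,p)//B3LYP-D3(BJ)/def2-SVP, in electronic energy in the gas phase, raises the barrier, counted from the separated molecules, by 6.3 kcal/mol.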